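The forecaster judged this step costly at first sight of the drawing, `[H]/N=[c:1]1/o[c:4](C)[cH:2][n:7]1C>>[H]/N=[C:1]1/O[C:4]1(C)/[CH:2]=[N:7]/C`. The five-membered ring of the reactant holds C1, the ring oxygen, C4, C2 and N7. C1 carries the exocyclic imine, and methyl groups stand on C4 and N7. In the product, C1, the oxygen and C4 make up a three-membered ring, and C4 also bears a side arm in which C2 and N7 are joined by a double bond, with the methyl group on N7 at its end. Reading the two drawings against each other, C1-C4 forms and N7-C1 breaks; N7-C2 rises to a double bond and C4-C2 drops to a single bond. The ring oxygen is bonded to C1 and C4 at both ends of the step.

The forecaster reasoned that the reactant, a planar and delocalized ring, would lose its cyclic conjugation entirely. It reasoned that the product would pay for a three-membered ring and would gain only one ordinary double bond in the side chain in return. The forecaster concluded that both costs would appear in the barrier. The forecaster pictured C1 leaving the plane and reaching C4 over a long distance while the bond to N7 stretched. The forecaster inferred from that motion a late transition state resembling the product. The breaking bond should be stretched a good way at that point, and the forming bond should be short enough to count as a real partial bond. The two distances were expected to come out close to each other.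

What the calculation gives begins with the energies, and one convention covers them: unless something else is named, an energy here is an electronic energy at ωB97M-V/def2-TZVP on geometries from B3LYP-D3(BJ)/def2-SVP in the gas phase, and a barrier is counted from the minimum at the reactant end of the path. Turning the ring into the product carries a 37.1 kcal/mol reaction energy in electronic energy between the minima at the two ends of the path at ωB97M-V/def2-TZVP//B3LYP-D3(BJ)/def2-SVP in the gas phase. The path has a single stage, and the saddle point on it has a single imaginary frequency of 606i cm-1. How high does that saddle point stand? The calculation assigns the step an 82.6 kcal/mol barrier in electronic energy above the minimum at the reactant end of the path at ωB97M-V/def2-TZVP//B3LYP-D3(BJ)/def2-SVP in the gas phase; the blind forecast of 58.0 kcal/mol for the barrier in electronic energy above the minimum at the reactant end of the path at ωB97M-V/def2-TZVP//B3LYP-D3(BJ)/def2-SVP in the gas phase was 24.6 kcal/mol too low.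

How long are the two changing bonds at that point? The product has C1-C4 measuring 1.46 Å at the product end of the path. The optimised structure of the saddle point has C1-C4 measuring 1.89 Å at the transition state; the forecast of 1.98 Å for C1-C4 was 0.09 Å too long, which counts as a hit. The reactant has N7-C1 measuring 1.39 Å at the reactant end of the path. The same saddle-point geometry has N7-C1 measuring 2.16 Å at the transition state; the forecast of 1.96 Å for N7-C1 was 0.20 Å too short.

How far have the bonds come by that point? One convention serves for this question: the bond orders are of Wiberg's kind, in the IAO basis and the charges are IAO charges, at B3LYP-D3(BJ)/def2-SVP. The two bonds that form and break stand at a C1-C4 bond order of 0.36 at the transition state and an N7-C1 bond order of 0.29. The bonds to C2 show an N7-C2 bond order of 1.61 and a C4-C2 bond order of 1.29. Atom N7 carries a charge of -0.16 e on N7 at the reactant end of the path and then a charge of -0.30 e on N7 at the transition state. The motion across the saddle point is shared between the two bonds: of the stretching of the two forming and breaking bonds in the imaginary mode, C1-C4 makes up 76%. Counted from end to end, C1-C4 stands at 38% of its change in bond order at the transition state, and N7-C1 stands at 74% of its change in bond order. The two forming and breaking bonds have made 56% of their change in bond order on average. As for the look of the transition state, the blind forecast that the transition state would be late does not hold: the saddle point is central.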